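Bonds to make and break in `C[C:1]1=[C:7](c2cccc(Cl)c2)[CH2:6][S:3](=O)(=O)[CH2:9]1>>C[C:1]([C:7](c1cccc(Cl)c1)=[CH2:6])=[CH2:9].O=[S:3]=O`: C6-S3 and C9-S3 are the two that break, and the remaining changes all lie along the carbon chain C6, C7, C1, C9. As drawn, from left to right, this step is a cheletropic loss of sulfur dioxide from a 3-sulfolene to a diene.

The reactant is a five-membered ring, read round as C1, C7, C6, S3, C9 and back to C1: four carbons and one sulfur. S3 is a sulfone sulfur. It carries two doubly bonded oxygens, and its two ring bonds go to the methylene carbons C6 and C9. The one double bond in the ring is C1-C7. C1 carries a methyl group. C7 carries a phenyl ring with a chlorine meta to the point of attachment. The two methylene carbons bear hydrogens alone, so every substituent on the ring carbons sits on C1 or C7. The two sides of the ring differ as drawn: C6 is the neighbour of the aryl-bearing C7, and C9 is the neighbour of the methyl-bearing C1.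

On the carbon side, C6-C7 rises to a double bond, C1-C9 rises to a double bond, and C7-C1 drops to a single bond. Every bond between carbons here already exists in the ring, and the list of changes joins no new pair of atoms. What is new in the diene `[CH2:9]=[C:1](C)[C:7](=[CH2:6])c1cccc(Cl)c1` is an open chain with two methylene ends, C6 and C9, each now bonded to a single carbon. S3 leaves with its two oxygens as sulfur dioxide `O=S=O`.

Both barriers are electronic energies in the gas phase, counted from the reactant at its lowest located minimum, on geometries from B3LYP-D3(BJ)/def2-SVP. 20.5 kcal/mol at B3LYP-D3(BJ)/def2-SVP, 35.1 kcal/mol at ωB97M-V/def2-TZVP: this step's barrier moves by +14.6 kcal/mol between the two. Among the 477 steps of its class computed alike the median move is +14.2 kcal/mol; between +13.2 kcal/mol and +15.4 kcal/mol lie eight of ten: this step lies inside that span. The barrier at B3LYP-D3(BJ)/def2-SVP with the class's median added came within 1.2 kcal/mol of the barrier at ωB97M-V/def2-TZVP in eight of ten or more of these steps: allow for as much on a next step of the class. Tried on this step: 34.7 kcal/mol expected, 35.1 kcal/mol found at ωB97M-V/def2-TZVP: off by 0.4 kcal/mol, inside the allowance.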